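Notes on this step, groups at the reacting atoms, straight off the drawing: `Clc1cccc(C/[CH:2]=[O+:4]/[BH3-:5])c1>>Clc1cccc(C[CH2:2][O:4][BH2:5])c1`. As drawn, from left to right, this step is a hydride shift from boron to carbon in the Lewis adduct of a borane and a carbonyl compound. On the left stands the adduct. C2 is a carbonyl carbon carrying a hydrogen of its own and a methylene group, and that methylene links it to a benzene ring with a chlorine meta to the side chain. C2 is double-bonded to O4. O4 carries a formal plus charge and is also bonded to B5. B5 carries a formal minus charge and three hydrogens, H5 among them. On the right stands a molecule with no formal charges anywhere. C2 is now a methylene carbon bearing two hydrogens, the former H5 and the one it had, and a two-carbon chain runs from the ring to O4. O4 is an oxygen between C2 and B5. Boron has three partners on this side: O4 and two hydrogens. New on the product side is H5-C2, the bond from the former carbonyl carbon to the incoming hydrogen. Gone is B5-H5. C2-O4 drops to a single bond. By reaction energy is meant the difference between the reactant and the product, each at its lowest located minimum; one set of geometries, optimised at B3LYP-D3(BJ)/def2-SVP, serves both levels; the energies are electronic, in the gas phase. At M06-2X/def2-TZVP this step's reaction energy is -42.9 kcal/mol; at ωB97M-V/def2-TZVP it is -40.4 kcal/mol; that is a shift of +2.5 kcal/mol. Among the 253 steps counted for this class, the shift has its median at +2.2 kcal/mol; +1.8 kcal/mol to +2.6 kcal/mol holds eight of ten; this step, one of those counted, lies inside that span. With a further step of this class in hand, the class's rule gives that step's reaction energy at ωB97M-V/def2-TZVP as the one at M06-2X/def2-TZVP plus 2.2 kcal/mol, with a margin of 0.4 kcal/mol, that span's farthest reach from its median; that margin is on the change of level alone. On this step: -42.9 kcal/mol plus 2.2 kcal/mol gives -40.7 kcal/mol; at ωB97M-V/def2-TZVP the calculation gives -40.4 kcal/mol, 0.3 kcal/mol away, inside the margin.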